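`COC(=O)C[C@H:9](C)[C:3](=O)[N:7]=[N+:5]=[N-:4]>>COC(=O)C[C@H:9](C)[N:7]=[C:3]=O.[N:5]#[N:4]`

`CC(C)(C)[C@@H:9](C)[C:3](=O)[N:7]=[N+:5]=[N-:4]>>CC(C)(C)[C@@H:9](C)[N:7]=[C:3]=O.[N:5]#[N:4]`

The two reactions shown share their class: either one, taken from left to right as drawn, is a Curtius rearrangement.

One change between the two drawings: the group on C9 is (methoxycarbonyl)methyl in the (methoxycarbonyl)methyl member and tert-butyl in the tert-butyl member. Left-hand side, both members: one molecule, an acyl azide, in which C9 is bonded to the carbonyl carbon C3, and C3 carries the azide chain N7, N5, N4. Right-hand side, both members: two molecules, an isocyanate and a nitrogen molecule made of N5 and N4. In the isocyanate, N7 stands between C9 and C3. Bond bookkeeping, the same for both members. New on the right-hand side: C9-N7. Gone from the left-hand side: C9-C3 and N7-N5. C3-N7, drawn single on the left-hand side, rises to a double bond. N5-N4 is drawn double on the left-hand side and triple on the right-hand side. Now the varied group: it is bonded straight to C9 on both sides, and C9 is an atom whose bonds change. The (methoxycarbonyl)methyl group is attached there through its methylene carbon, which carries the ester group; the tert-butyl group is attached through its quaternary carbon.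

A reaction energy is, for both members, the difference between the separate, relaxed molecules of the two sides, left-hand side subtracted from right-hand side; two reaction energies within 1.0 kcal/mol of each other are too close to call; otherwise the more negative one is named as the lower; neither kind of energy has structures of its own: structures and harmonic frequencies are those of B3LYP-D3(BJ)/def2-SVP; what is compared throughout is the reaction energy at B3LYP-D3(BJ)/def2-SVP in the gas phase; in the zero-point-corrected energy each molecule's electronic energy is raised by the zero-point energy of its harmonic vibrations.

In electronic energy, -44.1 kcal/mol is computed as the reaction energy of the (methoxycarbonyl)methyl member, -45.7 kcal/mol as that of the tert-butyl member; the two differ by 1.6 kcal/mol, with the tert-butyl member the lower.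

In the zero-point-corrected energy the reaction energy of the (methoxycarbonyl)methyl member is -46.3 kcal/mol and that of the tert-butyl member -48.4 kcal/mol, so that the tert-butyl member lies 2.1 kcal/mol lower.

Subtracting the (methoxycarbonyl)methyl member's reaction energy from the tert-butyl member's gives the energy of a formal exchange: the tert-butyl member's reaction forwards, the (methoxycarbonyl)methyl member's backwards.

The shifts from electronic energy to the zero-point-corrected energy are -2.2 kcal/mol (the (methoxycarbonyl)methyl member) and -2.7 kcal/mol (the tert-butyl member); the difference between the two changes by 0.5 kcal/mol, from -1.6 kcal/mol to -2.1 kcal/mol.

The count for this class covers 297 pairs built from 203 reactions: a reaction energy shifts by 2.6 kcal/mol in the median, a difference by 0.1 kcal/mol (sizes only); eight in ten differences change by 0.2 kcal/mol at most; for the 148 pairs that can be ranked in electronic energy, the ranking in the zero-point-corrected energy is the same in 138, reversed in none and too close to call in 10; this pair is part of that count.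

If a further pair from the class is to be judged, no correction is applied: the difference in electronic energy is taken over in the zero-point-corrected energy, and eight times out of ten that misses by 0.2 kcal/mol or less; in 138 of the 148 ranked pairs the lower member stays the same; single reaction energies are shifted at least twice as much, 2.6 kcal/mol against 0.1 kcal/mol in the median; what is measured is the change of the kind of energy, not the error of the harmonic treatment.

This pair: a change of 0.5 kcal/mol in the difference, outside the 0.2 kcal/mol that covers eight pairs in ten; the ranking is the same both times: the tert-butyl member lies lower in electronic energy and in the zero-point-corrected energy.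

How often such an estimate holds was counted on some computed cases of the class; for further cases it may hold less often.

On the same geometries the more reliable ωB97M-V/def2-TZVP gives electronic reaction energies of -52.0 kcal/mol for the (methoxycarbonyl)methyl member and -54.8 kcal/mol for the tert-butyl member.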